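`C[CH:9](C)[CH:1]=O.N/[CH:6]=[CH:2]\N`

Let us start with what stands on the board. On the left is an aldehyde: the carbonyl carbon C1 carries its oxygen, one hydrogen and the isopropyl carbon C9, and C9 in turn carries two methyl groups and a hydrogen. Beside it is an alkene whose two carbons, C2 and C6, each carry one amino group and one hydrogen. So each alkene carbon has a nitrogen directly on it, and the carbon that will move, C9, is bonded to the carbonyl carbon.

We write the step out in full: `C[CH:9](C)[CH:1]=O.N/[CH:6]=[CH:2]\N>>C[CH:9](C)[C@@H:6](N)[C@@H:2](N)[CH:1]=O`.

Reading across the arrow, we see the chain of the drawn product run C9, C6, C2, C1, and the two alkene carbons now stand between C9 and C1. Two bonds form, C9-C6 and C1-C2. One bond breaks, C9-C1. And C2-C6 drops to a single bond. At the transition state the reacting atoms form a ring of four atoms.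

What would somebody expect who has only these structures in hand? From the structures one would expect the two amino groups to make the alkene strongly nucleophilic at carbon. The forecaster reasoned that C2 should reach for the carbonyl carbon C1 before anything else moves. That partial bond would leave C6 electron-poor, and the isopropyl group should only then migrate from C1 to C6. The forecaster concluded that the migration would finish in a second stage behind the barrier. The forecaster judged that the saddle point should lie roughly midway overall, since one bond would be nearly made while the others would have scarcely changed. The forecaster argued that the amino groups should soften the cost of loosening a carbon-carbon single bond only somewhat.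

Now we turn to the calculation, and we take the path from the reactant end. What follows is electronic energy at B3LYP-D3(BJ)/def2-SVP in the gas phase wherever nothing else is named, with each barrier counted from the complex of the two partners. The bond orders are of Wiberg's kind, in the IAO basis.

We keep three pairs of atoms in view: C9-C6, C1-C2 and C9-C1. Our pencil stops at a point on the climb. 26% into the stretch of the path in which the bonds change, the electronic energy at B3LYP-D3(BJ)/def2-SVP in the gas phase stands at 32.1 kcal/mol above the complex of the two partners; C9-C6 is 2.77 Å long (bond order 0.00), C1-C2 is 1.90 Å long (0.45), C9-C1 is 1.61 Å long (0.92).

Where along this stretch is the saddle point, and how high does it stand? The transition state lies at 54% of the stretch of the path in which the bonds change. The climb to it comes out as a 52.2 kcal/mol barrier in electronic energy above the complex of the two partners at B3LYP-D3(BJ)/def2-SVP in the gas phase. Beside it we write a 56.3 kcal/mol barrier in electronic energy above the complex of the two partners at ωB97M-V/def2-TZVP//B3LYP-D3(BJ)/def2-SVP in the gas phase. On the height of the saddle point, the blind forecast of 48.0 kcal/mol for the barrier in electronic energy above the complex of the two partners at B3LYP-D3(BJ)/def2-SVP in the gas phase lies 4.2 kcal/mol under the calculated value.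

What does the molecule look like at the top? C1-C2 is further along than C9-C1 at the transition state, and C1-C2 is further along than C9-C6 at the transition state. As for its place on the path, the blind forecast that the transition state would be central holds: judged by how far the bond changes have come, the transition state is central.

Do the bonds change together or one after the other? We mark on the board where each one reaches its midpoint. C1-C2 is half changed at 29% of the stretch of the path in which the bonds change, and C9-C1 is half changed at 55% of that stretch. C9-C6 is half changed at 71% of that stretch. Along the path C1-C2 changes before C9-C6. The blind forecast that C1-C2 would change before C9-C1 along the path holds: along the path C9-C1 lags behind C1-C2.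

And what of the shape of the whole stretch? The forecast that the path would run in two stages does not hold: along the path the bonds change in one stage.

Now we go past the saddle point and look at the same three pairs of atoms once more. 99% into the stretch of the path in which the bonds change, the electronic energy at B3LYP-D3(BJ)/def2-SVP in the gas phase stands at 16.2 kcal/mol above the complex of the two partners; C9-C6 is 1.83 Å long (bond order 0.85), C1-C2 is 1.51 Å long (0.97), C9-C1 is 2.49 Å long (0.03). The point at 99% of that stretch is not the path's end: its energy stands 25.6 kcal/mol above the minimum at the product end of the path. The path as a whole has a reaction energy in electronic energy between the minima at the two ends of the path at B3LYP-D3(BJ)/def2-SVP in the gas phase that comes to -9.4 kcal/mol.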